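How high is the barrier of the step `COc1ccc(/[C:6](=[N:7]\C)[O:1][C:9](C)=O)cc1>>COc1ccc([C:6]([N:7](C)[C:9](C)=O)=[O:1])cc1` at each of three levels of theory, and what reaction energy goes with it?

Start with the left side. C6 carries a phenyl ring with a methoxy group para to it, and the ring and its methoxy group are drawn alike on both sides. C6 is also doubly bonded to N7, which bears a methyl group, and singly bonded to O1. O1 links C6 to C9, the carbonyl carbon of an acetyl group, and C9 carries a methyl group and its own carbonyl oxygen. The acetyl group therefore sits on O1, with N7 on the neighbouring position across C6. Neither side has a formal charge.

On the right side the acetyl group stands on N7, which now holds its methyl group, C6 and C9. C6 keeps the ring and bears O1 as a carbonyl oxygen. Reading across the arrow, N7-C9 forms and O1-C9 breaks. In the same step C6-O1 rises to a double bond and C6-N7 drops to a single bond.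

As drawn, from left to right, this step is a Mumm rearrangement.

The saddle point and the minima on both sides were optimised at B3LYP-D3(BJ)/def2-SVP in the gas phase, and each other level is a single point on those geometries. Two questions are open. What energy lies between `C/N=C(/OC(C)=O)c1ccc(OC)cc1` and the saddle point, and what energy between the two sides? How far do these numbers differ from level to level?

What follows is electronic energy at B3LYP-D3(BJ)/def2-SVP in the gas phase wherever nothing else is named, with each barrier counted from the reactant at its lowest located minimum.

On the way to the saddle point, the calculation finds a barrier in electronic energy above the reactant at its lowest located minimum at B3LYP-D3(BJ)/def2-SVP in the gas phase that comes to 16.6 kcal/mol. Between `C/N=C(/OC(C)=O)c1ccc(OC)cc1` and `COc1ccc(C(=O)N(C)C(C)=O)cc1` stands a reaction energy in electronic energy between the separate, relaxed molecules of the two sides at B3LYP-D3(BJ)/def2-SVP in the gas phase that comes to -19.4 kcal/mol.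

The next level is PBE0-D3(BJ)/def2-TZVP. Its single points yield a barrier in electronic energy above the reactant at its lowest located minimum at PBE0-D3(BJ)/def2-TZVP//B3LYP-D3(BJ)/def2-SVP in the gas phase that comes to 16.1 kcal/mol. For the two sides of the step, they yield a reaction energy in electronic energy between the separate, relaxed molecules of the two sides at PBE0-D3(BJ)/def2-TZVP//B3LYP-D3(BJ)/def2-SVP in the gas phase that comes to -17.9 kcal/mol. In electronic energy in the gas phase, the change from B3LYP-D3(BJ)/def2-SVP to PBE0-D3(BJ)/def2-TZVP//B3LYP-D3(BJ)/def2-SVP moves the barrier, counted from the reactant at its lowest located minimum, by 0.5 kcal/mol, which counts as about the same.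

The remaining level is ωB97X-D/def2-SVP. For the two sides, the computed value is a reaction energy in electronic energy between the separate, relaxed molecules of the two sides at ωB97X-D/def2-SVP//B3LYP-D3(BJ)/def2-SVP in the gas phase that comes to -20.2 kcal/mol. For the saddle point, the single points come out at a barrier in electronic energy above the reactant at its lowest located minimum at ωB97X-D/def2-SVP//B3LYP-D3(BJ)/def2-SVP in the gas phase that comes to 18.0 kcal/mol. In electronic energy in the gas phase, the change from B3LYP-D3(BJ)/def2-SVP to ωB97X-D/def2-SVP//B3LYP-D3(BJ)/def2-SVP raises the barrier, counted from the reactant at its lowest located minimum, by 1.4 kcal/mol.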